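`C[C:4]1(C)[CH:8]=[CH:2][C:9](c2ccccn2)=[CH:1][S:3]1`

The one bond we have to break on this board is S3-C4, and we write the whole step out as `C[C:4]1(C)[CH:8]=[CH:2][C:9](c2ccccn2)=[CH:1][S:3]1>>C[C:4](C)=[CH:8]/[CH:2]=[C:9](/c1ccccn1)[CH:1]=[S:3]`. Let us read the drawing atom by atom. On the left stands a six-membered ring with one sulfur in it. S3 is joined to C1 and to C4, the ring carbon that carries the two methyl groups. C9 carries the pyridine ring. No new bond forms between atoms that were apart, yet the drawing shifts double bonds along the chain. S3-C1 rises to a double bond. C4-C8 rises to a double bond. C2-C9 rises to a double bond as well. C8-C2 and C9-C1 each drop to a single bond.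

As drawn, from left to right, this step is a six-electron ring opening of a 2H-thiopyran, in which the bond from sulfur to the saturated ring carbon breaks, to an open-chain thiocarbonyl compound with a cis middle double bond.

We now have three questions on the board. How high is the saddle point between these two structures? How far does that number move when we keep the structures and change the level of theory, or surround them with a continuum? And where does the step end, measured from the ring we began with?

Let us agree on our convention: read every energy as electronic energy at ωB97M-V/def2-TZVP on geometries from B3LYP-D3(BJ)/def2-SVP in the gas phase unless the sentence names something else, and every barrier as measured from the reactant at its lowest located minimum. Our reference number for the climb is a barrier of 31.0 kcal/mol above the reactant at its lowest located minimum, in electronic energy at ωB97M-V/def2-TZVP//B3LYP-D3(BJ)/def2-SVP in the gas phase.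

Now for the level of theory. Level after level on the same structures (the saddle point and the minima on both sides, from B3LYP-D3(BJ)/def2-SVP), the barrier in electronic energy above the reactant at its lowest located minimum in the gas phase reads 23.2 kcal/mol at B3LYP-D3(BJ)/def2-SVP, 28.9 kcal/mol at M06-2X/6-31G(d), 28.8 kcal/mol at ωB97X-D/def2-SVP, 29.7 kcal/mol at ωB97X-D/def2-TZVP and 31.0 kcal/mol at ωB97M-V/def2-TZVP. We take the shifts one at a time, each against the level that supplied the geometries. Starting at the top of the board, from B3LYP-D3(BJ)/def2-SVP to M06-2X/6-31G(d)//B3LYP-D3(BJ)/def2-SVP the barrier, counted from the reactant at its lowest located minimum, rises by 5.7 kcal/mol; both barriers are in electronic energy in the gas phase. Moving along, from B3LYP-D3(BJ)/def2-SVP to ωB97X-D/def2-SVP//B3LYP-D3(BJ)/def2-SVP the barrier, counted from the reactant at its lowest located minimum, rises by 5.6 kcal/mol; both barriers are in electronic energy in the gas phase. One line further down, from B3LYP-D3(BJ)/def2-SVP to ωB97X-D/def2-TZVP//B3LYP-D3(BJ)/def2-SVP the barrier, counted from the reactant at its lowest located minimum, rises by 6.5 kcal/mol; both barriers are in electronic energy in the gas phase.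

That leaves the surroundings of the molecule, the other half of our second question. We begin with the polar continuum entries. At B3LYP-D3(BJ)/def2-SVP, in electronic energy, a conductor-like polarizable continuum model of acetonitrile in place of the gas phase moves the barrier, counted from the reactant at its lowest located minimum, by 0.6 kcal/mol, which counts as about the same. Next on the board, at B3LYP-D3(BJ)/def2-SVP, in electronic energy, the SMD (solvation model based on density) continuum model of acetonitrile in place of the gas phase moves the barrier, counted from the reactant at its lowest located minimum, by 0.5 kcal/mol, which counts as about the same. We add the remaining two lines in turn. At B3LYP-D3(BJ)/def2-SVP, in electronic energy, a conductor-like polarizable continuum model of toluene in place of the gas phase moves the barrier, counted from the reactant at its lowest located minimum, by 0.2 kcal/mol, which counts as about the same. Finally, at B3LYP-D3(BJ)/def2-SVP, in electronic energy, the SMD (solvation model based on density) continuum model of toluene in place of the gas phase moves the barrier, counted from the reactant at its lowest located minimum, by 0.3 kcal/mol, which counts as about the same.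

Where does the step lead once the ring is open? We note a reaction energy between the minima at the two ends of the path, in electronic energy at B3LYP-D3(BJ)/def2-SVP in the gas phase that comes to 20.8 kcal/mol. We also note a reaction energy between the minima at the two ends of the path, in electronic energy at ωB97M-V/def2-TZVP//B3LYP-D3(BJ)/def2-SVP in the gas phase that comes to 26.0 kcal/mol.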